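A forecaster working blind has the drawn structures, the bonds that change, the level of theory and the medium, and no number from the calculation. The reaction as drawn is `C[C@H](C1CCC1)[CH:6]=[O+:5][BH3-:3]>>C[C@H](C1CCC1)[CH2:6][O:5][BH2:3]`. As drawn, from left to right, this step is a hydride shift from boron to carbon in the Lewis adduct of a borane and a carbonyl compound. In the reactant B3 bears three hydrogens, H3 among them, and is bonded to O5. B3 carries a formal negative charge and O5 a formal positive one. O5 is doubly bonded to C6, which bears one hydrogen and a carbon substituent. That carbon holds a methyl group and a cyclobutyl ring, and it is a stereocentre. In the product the former H3 stands on C6, B3 keeps two hydrogens and the formal charges are gone. H3-C6 forms, B3-H3 breaks, and C6-O5 drops to a single bond.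

The forecaster pictured a strongly polarised reactant with a positive oxygen and a negative boron. Such a reactant should have an electrophilic carbonyl carbon and hydridic boron-hydrogen bonds. The forecaster concluded that these features should make the hydride transfer easy. It reasoned that the main cost should lie in the bending needed to bring H3 near C6. The forecaster thought that the alkyl groups would raise the barrier a little through mild donation, and it judged them too small to hinder the boron fragment. The forecaster argued that a preorganised intramolecular system should hold the barrier down, and it expected the freezing of the adduct conformation to add to the cost. The forecaster assumed a strongly exergonic step because a strong carbon-hydrogen bond and a neutral boron-oxygen bond would replace a charge-separated adduct. The forecaster concluded that the transition state should come early. The breaking boron-hydrogen bond should be only moderately stretched, and the forming carbon-hydrogen bond should still be long. The forecaster inferred a value for the barrier and a length for each of these two bonds.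

The energetic side comes first. Unless the sentence names something else, read every energy as free energy (low modes after Grimme, 1 atm) at ωB97M-V/def2-TZVP on geometries from B3LYP-D3(BJ)/def2-SVP in the gas phase and every barrier as measured from the minimum at the reactant end of the path. The calculation gives a 13.5 kcal/mol barrier at ωB97M-V/def2-TZVP//B3LYP-D3(BJ)/def2-SVP in the gas phase, in free energy (low modes after Grimme, 1 atm), above the minimum at the reactant end of the path. The blind forecast of 12.0 kcal/mol for the barrier in free energy (low modes after Grimme, 1 atm) above the minimum at the reactant end of the path at ωB97M-V/def2-TZVP//B3LYP-D3(BJ)/def2-SVP in the gas phase proved 1.5 kcal/mol too low, which counts as a hit. The step as a whole comes to a reaction energy of -34.5 kcal/mol at ωB97M-V/def2-TZVP//B3LYP-D3(BJ)/def2-SVP in the gas phase, in free energy (low modes after Grimme, 1 atm), between the minima at the two ends of the path.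

The saddle point on this path carries a single imaginary frequency of 240i cm-1, and the path runs in one stage. Within that mode, H3-C6 makes up 99% of the stretching of the two forming and breaking bonds in the imaginary mode, while B3-H3 makes up 1% of the stretching of the two forming and breaking bonds in the imaginary mode. The forming bond has a yardstick in H3-C6 measuring 1.10 Å at the product end of the path. The optimised saddle-point structure shows H3-C6 measuring 2.07 Å at the transition state. The forecast of 1.50 Å for H3-C6 proved 0.57 Å too short. The bond that breaks enters with B3-H3 measuring 1.22 Å at the reactant end of the path and reaches B3-H3 measuring 1.24 Å at the transition state. The forecast of 1.35 Å for B3-H3 proved 0.11 Å too long.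

Bond orders and charges add a second view of the same structure. Bond orders are Wiberg bond orders in the IAO basis and charges are IAO charges, at B3LYP-D3(BJ)/def2-SVP. The two bonds drawn as changing show a bond order of 0.07 for H3-C6 at the transition state and a bond order of 0.87 for B3-H3. Around O5 the computed values are a bond order of 1.51 for C6-O5 and a bond order of 0.55 for B3-O5. Charge at the boron end runs from -0.25 e on B3 at the reactant end of the path to -0.20 e on B3 at the transition state. At the carbon end the pair is 0.28 e on C6 at the reactant end of the path and 0.33 e on C6 at the transition state. The migrating hydrogen shows -0.02 e on H3 at the reactant end of the path and -0.02 e on H3 at the transition state. On the scale of the whole step, H3-C6 has covered 4% of the way to its product bond order, and B3-H3 has covered 10% of the way to its product bond order. On average the two forming and breaking bonds stand at 7% of their change in bond order. As for the position on the path, the blind forecast that the transition state would be early holds: this is an early transition state.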